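`Brc1ccc([C:10]([CH:5]=[C:3]=[O:2])=[O:6])cc1.C[C:4]#[CH:7]>>C[c:4]1[c:3](=[O:2])[cH:5][c:10](-c2ccc(Br)cc2)[o:6][cH:7]1`

`COc1cccc([C:10](=[O:6])[CH:5]=[C:3]=[O:2])c1.C[C:4]#[CH:7]>>COc1cccc(-[c:10]2[o:6][cH:7][c:4](C)[c:3](=[O:2])[cH:5]2)c1`

As drawn, from left to right, either reaction is a [4+2] cycloaddition of an alpha-oxoketene with an alkyne to a 4H-pyran-4-one.

One group differs between the two drawings: the aryl group on C10, which is 4-bromophenyl in the 4-bromophenyl member and 3-methoxyphenyl in the 3-methoxyphenyl member. Everything else is the same in both reactions, so one account covers them. The oxoketene is a short chain: C10 carries the aryl group and is double-bonded to the ketone oxygen O6; C10 is joined to C5, which bears one hydrogen; C5 is double-bonded to the ketene carbon C3, and C3 is double-bonded to O2. The other reactant is propyne, with the methyl group on C4 and a hydrogen on C7.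

Two bonds form: O6-C7 joins the ketone oxygen to the hydrogen-bearing alkyne carbon, and C3-C4 joins the ketene carbon to the methyl-bearing one. No bond breaks as drawn. O6-C10 drops to a single bond, C10-C5 rises to a double bond, C5-C3 drops to a single bond, and C7-C4 drops to a double bond.

Neither new bond ends on C10, the atom with the changed group. C10 is bonded directly to O6, one end of O6-C7.

Each product is a pyranone, a six-membered ring with one oxygen in it. Going round, the ring runs O6, C7, C4, C3, C5, C10, with O2 on C3 as the ring ketone oxygen, the methyl group on C4 and the aryl group on C10.

Which barrier is the lower is said only for gaps over 1.0 kcal/mol; the zero of both barriers is the separated molecules; all barriers here are electronic energies in the gas phase; no structure is optimised anew for either level: the geometries are those of B3LYP-D3(BJ)/def2-SVP.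

At M06-2X/def2-TZVP the calculation gives 25.4 kcal/mol for the 4-bromophenyl member and 26.7 kcal/mol for the 3-methoxyphenyl member; the gap is 1.3 kcal/mol, and the lower barrier is the 4-bromophenyl member's.

At ωB97M-V/def2-TZVP the barrier is 24.5 kcal/mol for the 4-bromophenyl member and 25.8 kcal/mol for the 3-methoxyphenyl member: the 4-bromophenyl member has the lower barrier, by 1.3 kcal/mol.

The change from M06-2X/def2-TZVP to ωB97M-V/def2-TZVP moves the 4-bromophenyl member's barrier by -0.9 kcal/mol and the 3-methoxyphenyl member's by -0.9 kcal/mol; the gap, the 3-methoxyphenyl member's barrier less the 4-bromophenyl member's, stays at +1.3 kcal/mol: unchanged to the tenth.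

For the 333 pairs counted in this class, which 229 reactions make up, by size, the median move is 0.9 kcal/mol for a barrier and 0.3 kcal/mol for a gap, and eight gaps of ten move by 0.5 kcal/mol or less; the order that is called at M06-2X/def2-TZVP, in 231 pairs, stands at ωB97M-V/def2-TZVP in 212, is turned round in none and is too close to call in 19; this pair is among those counted.

As for a further pair of this class, the estimate of the gap at ωB97M-V/def2-TZVP is the gap at M06-2X/def2-TZVP, to within 0.5 kcal/mol in eight cases of ten; a single barrier is another matter: its median move, 0.9 kcal/mol, is at least twice the gap's, 0.3 kcal/mol; what is counted is what the change of level does to a pair's gap, not the error of either level.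

This pair's gap moves by 0.0 kcal/mol, within the allowance of 0.5 kcal/mol; the 4-bromophenyl member has the lower barrier at M06-2X/def2-TZVP and at ωB97M-V/def2-TZVP alike: the order holds.

How often such an estimate holds was counted on some computed cases of the class; for further cases it may hold less often.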